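Begin at the reactant end of the path, before any bond has started to change. The reaction as drawn is `C/[N:6]=[C:5](\C(F)(F)F)[O:4][c:8]1ccc(C2CC2)cc1>>C[N:6]([C:5](C(F)(F)F)=[O:4])[c:8]1ccc(C2CC2)cc1`. As drawn, from left to right, this step is a Chapman rearrangement.

What do you have in front of you at this end? The reactant is `C/[N:6]=[C:5](/[O:4][c:8]1ccc(C2CC2)cc1)C(F)(F)F`, an aryl imidate. Read its reacting atoms as a chain: C8, O4, C5, N6. C8 is a carbon of a benzene ring, and it is the ring carbon that carries O4. O4 has two neighbours, C8 and C5, and it bears no other group. C5 is joined to O4 by a single bond and to N6 by a double bond.

What else stands on these atoms? C5 carries a trifluoromethyl group, and N6 carries a methyl group. C8 has two ring carbons beside it, and each of those bears a hydrogen. Now look across the benzene ring: the position para to C8 carries a cyclopropyl group. The benzene ring has six carbons, and the cyclopropyl ring has three.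

Now go to the other end of the reaction. The product is `C[N:6]([C:5](=[O:4])C(F)(F)F)[c:8]1ccc(C2CC2)cc1`, an amide. Its N6 has three carbon neighbours: the methyl carbon, C5 and C8. Its C5 still carries the trifluoromethyl group, and it is now joined to O4 by a double bond. O4 has C5 as its one neighbour.

Which bonds must change to get from the one structure to the other? Take them one at a time. C8-N6 forms. C8-O4 breaks. O4-C5 rises to a double bond. C5-N6 drops to a single bond.

So what has moved? The aryl group has travelled from O4 to N6, from one end of the three-atom unit O4, C5, N6 to the other. One bond forms, one breaks, and two change their order, all in the same step. The methyl group stays on N6, the trifluoromethyl group stays on C5, and the cyclopropyl group stays on the benzene ring, para to C8, on both sides of the reaction.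

Counted from the minimum at the reactant end of the path, the energies are electronic, at B3LYP-D3(BJ)/def2-SVP in the gas phase; how far a bond has come is measured by the share made of its change in Wiberg bond order from end to end of the path. The step has a barrier of 44.4 kcal/mol and a reaction energy of -19.5 kcal/mol. The saddle point has C8-N6 at 1.94 Å (bond order 0.45) and C8-O4 at 1.82 Å (bond order 0.49). At the saddle point the two forming and breaking bonds have come 47% of their way on the mean; its class, 111 steps computed alike, has a median of 46%, with eight of ten from 45% to 47%: this step lies at the upper edge of that span, within a point of its end. Of these steps the half with a reaction energy of -18.7 kcal/mol or under has its saddle points at a median of 46%, the other half at 46%: within a point of each other: in this class the two halves do not part; this step is of the more downhill half. Its class beside two others computed alike, in the order of their median reaction energies; each gives that median and the median of how far the bonds have come at the saddle points: 133 steps of the kind a reduction of a carbonyl group by a borane (hydride from boron to carbon): -41.1 kcal/mol, 31%; this step's own class, 111 steps: -18.7 kcal/mol, 46%; 528 steps of the kind a [1,5]-sigmatropic hydrogen shift: -3.2 kcal/mol, 49%. In this step's class the bonds have come within one point of the class's median in eight of ten or more of the steps: so much to allow for on a next step of the class.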